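`C/[N:3]=[N+:4](\C)[N-:9]C1CC1.C1C[CH:7]=[CH:8]O1`

The bonds that have to be made, N3-C7 and N9-C8, and the double bonds N3-N4 and C7-C8 that take part in the change can be read from the labels of `C/[N:3]=[N+:4](\C)[N-:9]C1CC1.C1C[CH:7]=[CH:8]O1>>C[N:3]1[N:4](C)[N:9](C2CC2)[C@@H:8]2OCC[C@H:7]12`. As drawn, from left to right, this step is a 1,3-dipolar cycloaddition of an azimine to an alkene.

The azimine is an open chain of three nitrogen atoms. N3 stands at one end and bears a methyl group; a double bond joins it to the middle atom N4, which bears the second methyl group and the formal positive charge. A single bond joins N4 to N9 at the other end of the chain, and N9 bears a cyclopropyl group and the formal negative charge. The alkene is part of a ring of five atoms: one oxygen, two methylene carbons, and the pair C7 and C8. C8 is bonded to the ring oxygen and C7 to a ring methylene, and each of the two carries one hydrogen as its sole substituent.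

The two ends of the nitrogen chain pair with the two alkene carbons. N3, the end with the methyl group, forms a bond to C7, the carbon beside the ring methylene. N9, the end with the cyclopropyl group, forms a bond to C8, the carbon beside the oxygen. N3-N4 drops to a single bond, and C7-C8 drops to a single bond. N4-N9 is drawn as a single bond on both sides. The product holds a new ring of five atoms, N3, N4, N9, C8 and C7, fused to the oxygen ring along C7-C8, and it carries no formal charge. C7 and C8 are drawn in it as stereocentres.

On geometries from B3LYP-D3(BJ)/def2-SVP throughout: electronic energies in the gas phase, with barriers from the separated molecules. -9.2 kcal/mol: by so much this step's barrier moves from B3LYP/def2-SVP, 11.5 kcal/mol, to B3LYP-D3(BJ)/def2-SVP, 2.3 kcal/mol. Over 154 steps of the class, computed alike, that change has a median of -10.3 kcal/mol; its middle eight tenths run from -11.6 kcal/mol to -8.5 kcal/mol: this step lies inside that span. What to allow for on a next step of this class computed alike: 1.8 kcal/mol around the barrier at B3LYP/def2-SVP with the class's median added, as in eight of ten or more of these steps. For this step the sum is 1.2 kcal/mol and the barrier at B3LYP-D3(BJ)/def2-SVP 2.3 kcal/mol: 1.1 kcal/mol apart, within the allowance.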